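Drawn out, the starting ketone is `C[C@H:2]1[CH:4]=[C:5](c2cccc(C#N)c2)[CH2:3][C:1]1=[O:7]`. Its ring has five atoms. The carbonyl carbon C1, double-bonded to O7, has two ring neighbours: C2, a stereocentre bearing a methyl group and one hydrogen, and C3, a methylene carbon with two hydrogens. The remaining ring atoms, C4 and C5, share the ring's carbon-carbon double bond. C4 carries one hydrogen, and C5 carries an aryl ring with a cyano group meta to the point of attachment.

Two reactions lead away from this structure. Both expel carbon monoxide and leave a conjugated diene. The E-alkene path is `C[C@H:2]1[CH:4]=[C:5](c2cccc(C#N)c2)[CH2:3][C:1]1=[O:7]>>C/[CH:2]=[CH:4]/[C:5](c1cccc(C#N)c1)=[CH2:3].[C-:1]#[O+:7]`, and the Z-alkene path is `C[C@H:2]1[CH:4]=[C:5](c2cccc(C#N)c2)[CH2:3][C:1]1=[O:7]>>C/[CH:2]=[CH:4]\[C:5](c1cccc(C#N)c1)=[CH2:3].[C-:1]#[O+:7]`. On both paths C2-C1 and C3-C1 break. C2-C4 rises to a double bond, C5-C3 rises to a double bond, C4-C5 drops to a single bond, and C1-O7 rises to a triple bond. O7 stays on C1, and the pair leaves as carbon monoxide. The list of changing bonds is the same for both, and the paths go by the name of the alkene between C2 and C4. In the E-alkene product the methyl group on C2 and the carbon C5 on C4 stand on opposite sides of that double bond, and in the Z-alkene product they stand on the same side.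

The forecaster reasoned that C2 and C3 would turn as the ring opened, and that the sense of this turning would separate the paths. It reasoned that C3 would have no preference of its own and that the decision would rest on C2. The forecaster reasoned that the methyl group would swing outward on the E-alkene path. On the Z-alkene path it should turn inward toward C5 and the aryl ring. That inward placement should cost energy and should also weaken the overlap of the breaking C2-C1 bond with the pi system. The forecaster assumed that the aryl and cyano groups would affect both paths equally. The forecaster expected that the E-alkene path would have the lower barrier, and it judged that the gap would be of the size typical for one inward methyl group.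

Unless something else is named, an energy here is an electronic energy at ωB97M-V/def2-TZVP on geometries from B3LYP-D3(BJ)/def2-SVP in the gas phase, and a barrier is counted from the reactant at its lowest located minimum. As to the ranking of the barriers, the blind forecast that the E-alkene path would have the lower barrier holds: the barrier in electronic energy above the reactant at its lowest located minimum at ωB97M-V/def2-TZVP//B3LYP-D3(BJ)/def2-SVP in the gas phase on the Z-alkene path, 59.8 kcal/mol, is higher than that on the E-alkene path, 54.4 kcal/mol. The blind forecast of 3.5 kcal/mol for the gap by which the E-alkene path would lie below the other, both barriers taken in electronic energy above the reactant at its lowest located minimum at ωB97M-V/def2-TZVP//B3LYP-D3(BJ)/def2-SVP in the gas phase, came out 1.9 kcal/mol too small, which counts as a hit.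

With both barriers in hand, the E-alkene path is favoured over the Z-alkene path, of the paths computed, and the barrier in electronic energy above the reactant at its lowest located minimum at ωB97M-V/def2-TZVP//B3LYP-D3(BJ)/def2-SVP in the gas phase of the E-alkene path lies 5.4 kcal/mol below that of the Z-alkene path.

The saddle points themselves come next, and the measure of progress along a bond needs defining. By bond order is meant the Wiberg bond order in the IAO basis, by charge the IAO charge, at B3LYP-D3(BJ)/def2-SVP. As for where the saddle points lie on the way from the ketone to the products, the transition state is central in both paths. Next comes the question of where the two saddle points differ. At the methylene end of the ring, the share of its change in bond order that C3-C1 has made at the Z-alkene transition state, 60%, is larger than that at the E-alkene transition state, 54%. Within the Z-alkene path the two breaking bonds can be set against each other: at the Z-alkene transition state, C3-C1 and C2-C1 are about equally far along. Across the remaining measures taken at the saddle point, the two paths are about the same in the share of its change in bond order that C2-C1 has made, the charge on C2, the charge on C3 and the charge on C1, all at the transition state.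

The two product sides differ only in the diene, and carbon monoxide is common to both. Their energies form a separate question from the barriers: the reaction energy in electronic energy between the separate, relaxed molecules of the two sides at ωB97M-V/def2-TZVP//B3LYP-D3(BJ)/def2-SVP in the gas phase on the E-alkene path, 24.3 kcal/mol, is lower than that on the Z-alkene path, 26.8 kcal/mol. One further pair of barriers remains to be set down: the barrier in electronic energy above the reactant at its lowest located minimum at B3LYP-D3(BJ)/def2-SVP in the gas phase on the E-alkene path, 52.5 kcal/mol, is lower than that on the Z-alkene path, 57.5 kcal/mol.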